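`[CH:9]#[N+:4][CH2-:3].CCOC(=O)/[CH:2]=[CH:1]/C`

Which bonds have to be made, and which broken, among C9, C3, C1 and C2 in `[CH:9]#[N+:4][CH2-:3].CCOC(=O)/[CH:2]=[CH:1]/C>>CCOC(=O)[C@H:2]1[CH2:3][N:4]=[CH:9][C@@H:1]1C`?

The step drawn here, read from left to right, is a 1,3-dipolar cycloaddition of a nitrile ylide to an alkene. Two bonds form, C9-C1 and C3-C2. As drawn, no atom parts from another, and C1-C2 drops to a single bond.

What does the ylide bring to the step? The ylide `[CH:9]#[N+:4][CH2-:3]` is a chain of three heavy atoms: C9, N4 and C3. C9 bears one hydrogen and is joined to N4 by a triple bond. N4 carries the positive formal charge and bears no hydrogen. C3 is a methylene end, with two hydrogens and the negative formal charge. The two ends of this chain, C9 and C3, are the atoms that take the new bonds.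

What does the alkene bring? In `CCOC(=O)/[CH:2]=[CH:1]/C`, C1 and C2 are joined by a double bond, and each bears one hydrogen. C1 also bears a methyl group. C2 also bears the ester group, an ethyl ester attached through its carbonyl carbon. As drawn, the methyl and ester groups stand trans across the double bond.

Which end meets which carbon? C9 bonds to C1, the carbon with the methyl group. C3 bonds to C2, the carbon with the ester group.

What is new in the product? `CCOC(=O)[C@H:2]1[CH2:3][N:4]=[CH:9][C@@H:1]1C` has a five-membered ring of C1, C2, C3, N4 and C9, with nitrogen as its one heteroatom. C9 now has a double bond to N4, the formal charges are gone, and C1 and C2 are ring carbons, each drawn with a defined configuration.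

Counted from the complex of the two partners: electronic energies, gas phase, geometries from B3LYP-D3(BJ)/def2-SVP throughout. From the separated molecules this step's barrier at B3LYP-D3(BJ)/def2-SVP reads 0.3 kcal/mol; they first bind to a complex 6.6 kcal/mol below them, and from that complex the barriers here are counted. One caution: in a basis of this size each partner borrows the other's basis functions once the two are close, which lowers the complex and the transition state by a few kcal/mol against the separated molecules (basis-set superposition). This step's barrier reads 6.9 kcal/mol at B3LYP-D3(BJ)/def2-SVP and 6.8 kcal/mol at B3LYP-D3(BJ)/def2-TZVP, a move by -0.1 kcal/mol. The 193 steps of its class computed alike show +0.3 kcal/mol in the median for that change, eight of ten between -0.3 kcal/mol and +0.7 kcal/mol: this step lies inside that span. Between B3LYP-D3(BJ)/def2-SVP and B3LYP-D3(BJ)/def2-TZVP the class's median move is small, +0.3 kcal/mol: on a next step of this class computed alike it is the allowance that counts: 0.6 kcal/mol around the barrier at B3LYP-D3(BJ)/def2-SVP with the median added, as in eight of ten or more of these steps. For this step the sum is 7.2 kcal/mol and the barrier at B3LYP-D3(BJ)/def2-TZVP 6.8 kcal/mol: 0.4 kcal/mol apart, within the allowance; taken as it is, the barrier at B3LYP-D3(BJ)/def2-SVP misses that at B3LYP-D3(BJ)/def2-TZVP by 0.1 kcal/mol; this step is itself among the 193 steps counted.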